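The first thought on seeing `C[C:9](=[O:5])[N:2](C)[SiH2:4]C1CCC1>>C/[C:9]([O:5][SiH2:4]C1CCC1)=[N:2]\C` goes to the silicon atom, which sits on nitrogen at the left and on oxygen at the right.

As drawn, from left to right, this step is a 1,3-shift of a silyl group from nitrogen to oxygen.

The drawing settles what must change. On the left, C9 carries a methyl group and a double bond to O5, N2 carries a methyl group, and Si4 carries two hydrogens and the cyclobutyl ring. On the right, Si4-N2 is gone and Si4-O5 is the new bond, N2-C9 has risen to a double bond, and C9-O5 has dropped to a single bond.

What should the crossing look like? The forecaster pictured silicon bridging N2 and O5 through two long partial bonds. It reasoned that silicon would tolerate such bridging rather well. The forecaster judged that O5 could approach silicon without a large penalty. A price was expected as well, with a sharp angle at silicon and distortion at C9. The barrier was expected to come from the balance of these two considerations.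

Where on the path should the crossing lie? The forecaster argued that the two ends should lie close in energy. It reasoned that bonding between oxygen and silicon would compensate for what the amide would give up. The forecaster concluded that the transition state should be central. Both distances to silicon were expected to stretch by a similar amount. The forecaster reasoned that the bond to O5 would stay slightly the shorter one because oxygen should bond more tightly to silicon.

What does the calculation make of the two distances? The transition state it locates has a single imaginary frequency of 170i cm-1.

On the nitrogen side, the path starts from an Si4-N2 distance of 1.80 Å at the reactant end of the path and arrives at an Si4-N2 distance of 2.04 Å at the transition state. The forecast of 2.08 Å for Si4-N2 came out 0.04 Å too long, which counts as a hit.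

On the oxygen side, the path ends with an Si4-O5 distance of 1.72 Å at the product end of the path, and the optimised saddle structure has an Si4-O5 distance of 1.93 Å at the transition state. The forecast of 2.02 Å for Si4-O5 came out 0.09 Å too long, which counts as a hit.

How is the electron density shared out along the way? By bond order is meant the Wiberg bond order in the IAO basis, by charge the IAO charge, at B3LYP-D3(BJ)/def2-SVP. The nitrogen end goes with N2 with a charge of -0.44 e at the reactant end of the path, then N2 with a charge of -0.35 e at the transition state. The oxygen end goes with O5 with a charge of -0.48 e at the reactant end of the path, then O5 with a charge of -0.53 e at the transition state. The migrating silicon goes with Si4 with a charge of 0.89 e at the reactant end of the path, then Si4 with a charge of 0.91 e at the transition state.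

How far have the bonds come at the crossing? Silicon is held by Si4-O5 with a bond order of 0.45 and Si4-N2 with a bond order of 0.46, and around C9 stand N2-C9 with a bond order of 1.54 and C9-O5 with a bond order of 1.30. In terms of progress, Si4-O5 has made 59% of its change in bond order, and Si4-N2 has made 45% of its change in bond order. The two forming and breaking bonds have made 52% of their change in bond order on average. In the motion over the saddle, Si4-O5 makes up 46% of the stretching of the two forming and breaking bonds in the imaginary mode, and Si4-N2 makes up 54% of the stretching of the two forming and breaking bonds in the imaginary mode. Along the path the bonds change in one stage. The blind forecast that the transition state would be central holds: this is a central transition state.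

That leaves the height of the climb. What follows is electronic energy at ωB97M-V/def2-TZVP on geometries from B3LYP-D3(BJ)/def2-SVP in the gas phase, with each barrier counted from the minimum at the reactant end of the path, wherever nothing else is named. A surrounding medium comes in first. The barrier, counted from the reactant at its lowest located minimum, moves by 0.1 kcal/mol on the way from the gas phase into the SMD (solvation model based on density) continuum model of toluene, at B3LYP-D3(BJ)/def2-SVP, in electronic energy: the two values count as about the same. The polar medium comes next. The barrier, counted from the reactant at its lowest located minimum, moves by 0.5 kcal/mol on the way from the gas phase into the SMD (solvation model based on density) continuum model of acetonitrile, at B3LYP-D3(BJ)/def2-SVP, in electronic energy: the two values count as about the same.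

Across the functionals and basis sets in the calculation, the barrier in electronic energy above the minimum at the reactant end of the path in the gas phase, always with the saddle point and the minima on both sides as optimised at B3LYP-D3(BJ)/def2-SVP, comes to 13.5 kcal/mol at B3LYP-D3(BJ)/def2-SVP, 12.0 kcal/mol at PBE0-D3(BJ)/def2-SVP, 13.6 kcal/mol at ωB97X-D/def2-SVP, 12.9 kcal/mol at ωB97X-D/def2-TZVP and 11.5 kcal/mol at ωB97M-V/def2-TZVP. The blind forecast of 25.0 kcal/mol for the barrier in electronic energy above the minimum at the reactant end of the path at ωB97M-V/def2-TZVP//B3LYP-D3(BJ)/def2-SVP in the gas phase came out 13.5 kcal/mol too high.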